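What is on the drawing? I look at the step as drawn: `CCC[CH:8](CCC)[S:4][S@@:1](C)=[O:7]>>CCC[C:8](CCC)=[S:4].C[S:1][OH:7]`. C8 carries two propyl chains and one hydrogen, H8. C8 is bonded to S4, and S4 is bonded to S1. S1 carries a methyl group and the oxygen O7. On the right, the propyl chains stay on C8, and O7 now holds the former H8. I read off the changes one at a time. H8-O7 forms. H8-C8 breaks. S4-S1 breaks. C8-S4 rises to a double bond. S1-O7 drops to a single bond.

The step drawn here, read from left to right, is a syn elimination of a thiosulfinate over five centres, giving a thiocarbonyl compound and a sulfenic acid.

The calculation locates a saddle point at which the reacting atoms form a ring of five atoms. The saddle point and the minima on both sides were optimised at B3LYP-D3(BJ)/def2-SVP. Every other level here is a single point on those structures. So I have three questions. How high is the barrier at each level? What reaction energy does each level assign? How far does each barrier stand from the value at the geometry's own level?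

I fix the convention now: unless something else is named, barriers are counted from the reactant at its lowest located minimum and given in electronic energy, in the gas phase, at B3LYP-D3(BJ)/def2-SVP.

I begin with the geometry's own level, which returns a barrier of 17.4 kcal/mol at B3LYP-D3(BJ)/def2-SVP in the gas phase, in electronic energy, above the reactant at its lowest located minimum. Next I take the dispersion term away, and the calculation has a barrier of 17.1 kcal/mol at B3LYP/def2-SVP//B3LYP-D3(BJ)/def2-SVP in the gas phase, in electronic energy, above the reactant at its lowest located minimum. Then I turn to another level, which yields a barrier of 22.0 kcal/mol at M06-2X/6-31G(d)//B3LYP-D3(BJ)/def2-SVP in the gas phase, in electronic energy, above the reactant at its lowest located minimum. Three levels remain. They share one functional and differ in basis set. The first of them brings a barrier of 20.4 kcal/mol at ωB97X-D/def2-SVP//B3LYP-D3(BJ)/def2-SVP in the gas phase, in electronic energy, above the reactant at its lowest located minimum. The second brings a barrier of 30.3 kcal/mol at ωB97X-D/def2-TZVP//B3LYP-D3(BJ)/def2-SVP in the gas phase, in electronic energy, above the reactant at its lowest located minimum. The third brings a barrier of 23.4 kcal/mol at ωB97X-D/6-311+G(d,p)//B3LYP-D3(BJ)/def2-SVP in the gas phase, in electronic energy, above the reactant at its lowest located minimum.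

Now the right side of the drawing, with the levels in the same order. The geometry's own level assigns a reaction energy of 12.8 kcal/mol at B3LYP-D3(BJ)/def2-SVP in the gas phase, in electronic energy, between the separate, relaxed molecules of the two sides. With the dispersion term taken away, I read a reaction energy of 5.5 kcal/mol at B3LYP/def2-SVP//B3LYP-D3(BJ)/def2-SVP in the gas phase, in electronic energy, between the separate, relaxed molecules of the two sides. The next level has a reaction energy of 9.2 kcal/mol at M06-2X/6-31G(d)//B3LYP-D3(BJ)/def2-SVP in the gas phase, in electronic energy, between the separate, relaxed molecules of the two sides. I go on to the three levels with the shared functional, and the first has a reaction energy of 9.2 kcal/mol at ωB97X-D/def2-SVP//B3LYP-D3(BJ)/def2-SVP in the gas phase, in electronic energy, between the separate, relaxed molecules of the two sides. The second has a reaction energy of 18.4 kcal/mol at ωB97X-D/def2-TZVP//B3LYP-D3(BJ)/def2-SVP in the gas phase, in electronic energy, between the separate, relaxed molecules of the two sides. The third has a reaction energy of 7.4 kcal/mol at ωB97X-D/6-311+G(d,p)//B3LYP-D3(BJ)/def2-SVP in the gas phase, in electronic energy, between the separate, relaxed molecules of the two sides.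

Back to the barrier, for the third question. What does the dispersion term do here? At B3LYP-D3(BJ)/def2-SVP, in electronic energy, the D3(BJ) dispersion term moves the barrier, counted from the reactant at its lowest located minimum, by 0.3 kcal/mol: the two values count as about the same. I take the remaining levels in turn. Next, with B3LYP-D3(BJ)/def2-SVP as the reference, M06-2X/6-31G(d)//B3LYP-D3(BJ)/def2-SVP gives a barrier, counted from the reactant at its lowest located minimum, that is 4.6 kcal/mol higher, in electronic energy in the gas phase. For the shared functional, I keep the same order of basis sets, and with B3LYP-D3(BJ)/def2-SVP as the reference, ωB97X-D/def2-SVP//B3LYP-D3(BJ)/def2-SVP gives a barrier, counted from the reactant at its lowest located minimum, that is 3.0 kcal/mol higher, in electronic energy in the gas phase. Then, with B3LYP-D3(BJ)/def2-SVP as the reference, ωB97X-D/def2-TZVP//B3LYP-D3(BJ)/def2-SVP gives a barrier, counted from the reactant at its lowest located minimum, that is 12.9 kcal/mol higher, in electronic energy in the gas phase. Finally, with B3LYP-D3(BJ)/def2-SVP as the reference, ωB97X-D/6-311+G(d,p)//B3LYP-D3(BJ)/def2-SVP gives a barrier, counted from the reactant at its lowest located minimum, that is 6.0 kcal/mol higher, in electronic energy in the gas phase.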